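`C[C:1](C)([OH:9])[C:2]1(C)C[O:7]1`

Two methyl groups and a hydroxyl group sit on C1, and C2, bonded to it, carries one methyl group and the ring oxygen O7, as you can read here: `C[C:1](C)([OH:9])[C:2]1(C)C[O:7]1>>C[C:1]1(C)[O:7]C[C:2]1(C)[OH:9]`. The steps classed with this one are steps that start from one molecule, taken from two public data sets and computed anew; they share one pattern of bonds with it: two carbon-oxygen bonds form and two carbon-oxygen bonds break. The class takes in which changing bonds share an atom and leaves out all else in a structure; in size the members go up to 9 non-hydrogen atoms.

What do you have on the left? An epoxide with a tertiary alcohol beside it: O7, C2 and a methylene carbon make a ring of three atoms, and C1 stands outside that ring, holding O9 as its hydroxyl oxygen. Is there a hydrogen on either carbon? There is none: C1 and C2 each carry four non-hydrogen neighbours. Is there a formal charge anywhere? There is none on either side of the arrow. Which bonds change? C2-O7 breaks, and that opens the epoxide ring. C1-O9 breaks, and that takes the hydroxyl oxygen off C1. C2-O9 forms, and C1-O7 forms. What is new on the right? A four-membered ring, an oxetane, of O7, the methylene carbon, C2 and C1, with two methyl groups and O7 on C1, and a methyl group and the hydroxyl group of O9 on C2.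

Both barriers count from the minimum at the reactant end of the path, at B3LYP-D3(BJ)/def2-SVP, with geometries and harmonic frequencies of that level, as an ideal gas at 298.15 K and 1 atm; in this class one molecule passes through the saddle point. Zero-point energy, thermal enthalpy and entropy all change on the way up; the first two changes, and minus the temperature times the third, make the electronic barrier a free energy of activation. This step's barrier goes from 69.6 kcal/mol in electronic energy to 66.4 kcal/mol in free energy: by -3.2 kcal/mol. Taken alone the entropy term amounts to -0.6 kcal/mol; with one molecule, translation is kept and rotation nearly so, and what changes is vibration. 127 of this class's steps give a median correction of -3.5 kcal/mol; their middle four fifths span -4.9 kcal/mol to -2.6 kcal/mol; the step told here lies inside that range. A margin of 1.4 kcal/mol around the electronic barrier less 3.5 kcal/mol took in at least four in five of these steps: keep it for a further step. The rule's answer for this step is 66.1 kcal/mol, the calculated barrier 66.4 kcal/mol; they part by 0.3 kcal/mol: inside the margin.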